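Which of the two new bonds is the shorter at the saddle point when this azide adds to this alkyne?

I write the step down: `C1N(CC(=CC1)c1nn(nn1)C[C:6]#[CH:1])C.Fc1ccc(C[N:9]=[N+:5]=[N-:7])cc1>>[n:7]1[c:6](Cn2nc(C3=CCCN(C3)C)nn2)[cH:1][n:9](Cc2ccc(cc2)F)[n:5]1`

The drawing shows a cycloaddition of an azide to a terminal alkyne that gives the 1,4-triazole.

I read the labels now. C1 is the terminal alkyne carbon and carries the alkyne hydrogen. C6 is the inner alkyne carbon. A methylene group ties C6 to a ring nitrogen of a tetrazole, and that tetrazole carries a six-membered ring with a methylated nitrogen. That six-membered ring holds a carbon-carbon double bond too, drawn unchanged on both sides. On the azide, N9 bears the methylene of the fluorobenzyl group. N5 is the central nitrogen, with the formal plus charge. N7 is the terminal nitrogen, with the formal minus charge.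

Now the bonds. C1-N9 forms. C6-N7 forms. I see no bond drawn as breaking. The product holds a new triazole ring of five atoms. In the product C1 keeps its hydrogen and C6 keeps its methylene group.

So the questions are about the transition state. How close are C1 and N9 there? How close are C6 and N7? The origin of structures and energies is OrbMol v2 (a neural network potential). The potential was trained to match ωB97M-V/def2-TZVPD. A small network trained on like steps at the potential's target DFT level corrected geometries and energies alike.

I take the lengths. C6-N7 at the saddle, 2.19 Å, is longer than C1-N9, 2.09 Å. For scale I set the product beside them. The product has C1-N9 of length 1.35 Å at the path's end and C6-N7 measuring 1.36 Å at the product end.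

Now a second measure. Charges and Wiberg bond orders were taken from GFN2-xTB. For the two new bonds I find C1-N9 with a bond order of 0.28 at the transition state and C6-N7 with a bond order of 0.26.

C1-C6 is drawn triple in the reactant. N5-N7 is drawn double in the reactant. What do those bonds carry at the transition state? I find C1-C6 with a bond order of 2.58 in the transition structure and N5-N7 with a bond order of 2.10.

I turn to the energy now. Barriers are counted from the separated molecules, in gas-phase electronic energy.

How high does the barrier lie? The calculation finds a barrier of 16.4 kcal/mol. The barrier comes from one initial conformer.

Where do the two sides stand against each other? This step carries a reaction energy that comes to -78.2 kcal/mol between the separate, relaxed molecules of the two sides.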